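`N[C:7](=O)[O:2]N[C:1](O)=[O:9]`

Student: How far does the barrier of this rearrangement move when the same saddle point is evaluated at other levels of theory?

Tutor: Begin with the bonds. Two new bonds are needed: C1-O2 forms and C7-O9 forms. One old bond goes: C7-O2 breaks. You can read all of this from the labelled reaction, `N[C:7](=O)[O:2]N[C:1](O)=[O:9]>>N[C:7](=O)[O:9][C:1]1(O)N[O:2]1`.

In the reactant `N[C:7](=O)[O:2]N[C:1](=[O:9])O`, O2 links the carbamoyl carbon C7 to the nitrogen, and that nitrogen carries C1, which has a hydroxyl group and the doubly bonded oxygen O9. In the product `N[C:7](=O)[O:9][C:1]1(O)N[O:2]1`, C7 is attached to O9, and O2 has closed onto C1. O2, the nitrogen and C1 are now joined in a ring of three atoms. The double bond C1-O9 drops to a single bond, as the drawings show. The carbamoyl group thus passes from one oxygen to the other while O2 finds a new partner in C1. At the saddle point the reacting atoms C1, O2, C7 and O9 form a ring of four atoms.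

The saddle point and the minima on both sides of it were optimised at B3LYP-D3(BJ)/def2-SVP in the gas phase. Every other level is a single point on those geometries. That leaves three questions. How high is the climb at the level of the geometries? What remains of that number when the same functional is used with the dispersion term left out? And what does a different functional with a different basis set give?

A convention is needed for the energies: unless something else is named, an energy here is an electronic energy at B3LYP-D3(BJ)/def2-SVP in the gas phase, and a barrier is counted from the minimum at the reactant end of the path.

For the level of the geometries, the calculation gives a barrier of 66.4 kcal/mol in electronic energy above the minimum at the reactant end of the path at B3LYP-D3(BJ)/def2-SVP in the gas phase. Between the two ends it gives a reaction energy of 29.8 kcal/mol in electronic energy between the minima at the two ends of the path at B3LYP-D3(BJ)/def2-SVP in the gas phase.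

Next comes the same functional and basis set, now minus the dispersion term. Here the calculation gives a barrier of 67.1 kcal/mol in electronic energy above the minimum at the reactant end of the path at B3LYP/def2-SVP//B3LYP-D3(BJ)/def2-SVP in the gas phase. As for the shift, going from B3LYP-D3(BJ)/def2-SVP to B3LYP/def2-SVP//B3LYP-D3(BJ)/def2-SVP, in electronic energy in the gas phase, moves the barrier, counted from the minimum at the reactant end of the path, by 0.7 kcal/mol, which counts as about the same. The ends of the path are separated by a reaction energy of 29.6 kcal/mol in electronic energy between the minima at the two ends of the path at B3LYP/def2-SVP//B3LYP-D3(BJ)/def2-SVP in the gas phase.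

Then the other functional. The calculation gives a barrier of 69.6 kcal/mol in electronic energy above the minimum at the reactant end of the path at M06-2X/def2-TZVP//B3LYP-D3(BJ)/def2-SVP in the gas phase, and for the ends of the path a reaction energy of 26.6 kcal/mol in electronic energy between the minima at the two ends of the path at M06-2X/def2-TZVP//B3LYP-D3(BJ)/def2-SVP in the gas phase. Set against the starting level, going from B3LYP-D3(BJ)/def2-SVP to M06-2X/def2-TZVP//B3LYP-D3(BJ)/def2-SVP, in electronic energy in the gas phase, raises the barrier, counted from the minimum at the reactant end of the path, by 3.2 kcal/mol.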